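`[CH3:9][OH:8].C[C:1](C)=[N:4]C1CCCC1`

Two methyl groups sit on C1 and a cyclopentyl group sits on N4 in the imine `C[C:1](C)=[N:4]C1CCCC1`, and the alcohol `[CH3:9][OH:8]` is methanol, with H9 and two other hydrogens on C9 and with H8 on O8. The step as a whole is drawn as `[CH3:9][OH:8].C[C:1](C)=[N:4]C1CCCC1>>[CH2:9]=[O:8].C[CH:1](C)[NH:4]C1CCCC1`. The step drawn here, read from left to right, is an uncatalysed transfer of two hydrogens from an alcohol to an imine. Taking the reacting atoms in turn, C1 carries no hydrogen in the imine: its neighbours are the two methyl carbons and N4, to which it is doubly bonded. N4 also carries no hydrogen; its other neighbour is a carbon of the cyclopentyl group. That group is a saturated ring of five carbons. On the alcohol side, C9 bears hydrogens and O8 alone, and O8 bears C9 and H8 alone. So the alcohol brings no carbon substituent to either of its reacting atoms, whereas the imine has carbon groups on both of its own. Two bonds form, H9-C1 and H8-N4, and two bonds break, H9-C9 and O8-H8. Both hydrogens thus leave methanol and arrive on the imine: H9 passes from carbon to carbon, and H8 passes from oxygen to nitrogen. C9-O8 rises to a double bond, and C1-N4 drops to a single bond. All six bond changes fall among the four heavy atoms C1, N4, O8 and C9 and the two hydrogens H9 and H8. The products are formaldehyde `[CH2:9]=[O:8]`, where C9 keeps its two other hydrogens, and the amine `C[CH:1](C)[NH:4]C1CCCC1`. In that amine C1 carries the former H9, the two methyl groups and N4, and N4 carries the former H8, the cyclopentyl group and C1. The nitrogen thus ends up between an isopropyl group and a cyclopentyl group. The bonds to the methyl groups and to the cyclopentyl group stand outside the changes: each of these groups is drawn alike on both sides of the reaction. A bond's progress is the share made of its change in Wiberg bond order from end to end of the path; the energies, electronic, in the gas phase, at B3LYP-D3(BJ)/def2-SVP, count from the complex of the two partners. 33.1 kcal/mol up to the saddle point, +11.1 kcal/mol from end to end of the path. At the saddle point H9-C1 measures 1.56 Å (bond order 0.30), H8-N4 measures 1.08 Å (bond order 0.71), H9-C9 measures 1.27 Å (bond order 0.61) and O8-H8 measures 1.54 Å (bond order 0.18). There the four forming and breaking bonds have come 55% of their way on the mean; in its class, 76 steps computed alike, the median is 52% and eight of ten lie between 49% and 56%: this step lies at the upper edge of that span, within a point of its end. Up to a reaction energy of +3.8 kcal/mol, their median, these steps make up the less uphill half, with saddle points at a median of 50%; the other half at 54%: in this class the bonds have come less far at the saddle points of the less uphill steps; this step is of the more uphill half. Over 154 classes computed alike the classes' saddle points lie at a median of 26% in the most downhill third of the classes, by their median reaction energies (-108.0 kcal/mol to -35.0 kcal/mol), of 39% in the middle third and of 51% in the third at the uphill end (-10.0 kcal/mol to +38.3 kcal/mol); this step's class, at +3.8 kcal/mol, stands in the last third; for related steps textbooks know this direction, the more downhill the earlier the saddle point, as the Hammond postulate. A next step of this step's class has 4 points to allow for around the class's median: eight of ten or more of its steps keep within that; less far the less uphill that next step is.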